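Read the left side of `N#Cc1ccc([C:7]#[N+:5][N-:8][C:6]2=[C:3]([CH3:1])CCC2)cc1>>N#Cc1ccc(/[CH:7]=[N:5]/[N:8]=[C:6]2/CCC[C:3]2=[CH2:1])cc1`: C7 carries a benzene ring with a cyano group para to it, and C1 is a methyl group on C3. The step drawn here, read from left to right, is a [1,6] shift of hydrogen from a methyl group, cis to the dipole on the far carbon of the vinyl group, to the nitrile carbon of an N-vinyl nitrile imine, giving an azine. This shift is one of two rival steps of this nitrile imine, and this calculation does not show it to beat the other, ring closure to a 4H-pyrazole.

On the left, C7 is triple-bonded to N5, N5 is singly bonded to N8, and N8 is singly bonded to C6. N5 bears a formal plus charge and N8 a formal minus charge, and the molecule as a whole is neutral. C6 is double-bonded to C3, and both carbons belong to one ring. That carbocycle is a cyclopentene, five ring atoms in all, three of them methylene groups. C7 has two neighbours on this side, the benzene ring and N5, and carries no hydrogen.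

On the right stands the azine. H1 passes from C1 to C7: H1-C7 forms and H1-C1 breaks. C1-C3 rises to a double bond, and C3-C6 drops to a single bond. C6-N8 rises to a double bond, and N5-C7 drops from triple to double. The formal charges on N5 and N8 are gone. C7 now holds three neighbours: the benzene ring, the former H1 and N5. C1, which held three hydrogens, is now a methylene end with two. C6 and C3 are neighbours in the ring, each with its double bond to an atom outside the ring, N8 for C6 and C1 for C3.

One set of geometries, optimised at B3LYP-D3(BJ)/def2-SVP, serves both levels; electronic energies in the gas phase are used throughout; by reaction energy is meant the difference between the reactant and the product, each at its lowest located minimum. This step's reaction energy reads -23.6 kcal/mol at M06-2X/def2-TZVP and -28.9 kcal/mol at ωB97M-V/def2-TZVP: the reaction energy shifts by -5.3 kcal/mol. In this class, with 99 steps counted, the shift has its median at -3.7 kcal/mol; -5.1 kcal/mol to -2.9 kcal/mol holds eight of ten; among those counted, this step lies under that span. For a further step of this class, the class's rule gives that step's reaction energy at ωB97M-V/def2-TZVP as the one at M06-2X/def2-TZVP less 3.7 kcal/mol, with a margin of 1.4 kcal/mol, as far as that span reaches from the median; what the margin covers is the shift's spread among the counted steps, not the error of either level. Applied to this step, the rule turns -23.6 kcal/mol into -27.3 kcal/mol (less 3.7 kcal/mol); the value computed at ωB97M-V/def2-TZVP is -28.9 kcal/mol, 1.6 kcal/mol away, outside the margin; without the median shift the two values lie 5.3 kcal/mol apart.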